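In `CS(=O)(=O)[C:1]([CH:9]=[CH2:6])=[CH2:7].CC/[CH:2]=[N:3]/C>>CC[C@H:2]1[CH2:7][C:1](S(C)(=O)=O)=[CH:9][CH2:6][N:3]1C`, the sulfonyl group sits on C1, an inner carbon of the diene, between the methylene end C7 and the carbon C9, which carries the methylene end C6. On the imine, C2 bears an ethyl group and N3 a methyl group.

As drawn, from left to right, this step is a hetero-Diels-Alder reaction of a diene with a heterodienophile.

Two bonds form, C7-C2 and C6-N3, and they close a ring of six atoms. C2-N3, C1-C7 and C6-C9 drop to single bonds, and C1-C9 rises to a double bond.

The forecaster reasoned that the sulfonyl group would make this a diene that prefers electron-rich partners. The forecaster judged the imine neither especially electron rich nor especially electron poor, so it expected a mediocre orbital match. The ethyl group on C2 should raise the barrier further. The forecaster concluded that the barrier should stand above that of an all-carbon case with an activated alkene. For the overall change, the forecaster reasoned that two pi bonds would be traded for two new sigma bonds and a ring. The forecaster thought carbon-nitrogen pi bonds a little stronger than carbon-carbon ones, so it expected a somewhat smaller driving force than in an all-carbon case. The step should still be clearly exothermic.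

What follows is electronic energy at ωB97M-V/def2-TZVP on geometries from B3LYP-D3(BJ)/def2-SVP in the gas phase, with each barrier counted from the separated molecules, wherever nothing else is named. The transition state is exo, with the reacting atoms in a ring of six atoms. For this saddle point the calculation finds a 19.8 kcal/mol barrier at ωB97M-V/def2-TZVP//B3LYP-D3(BJ)/def2-SVP in the gas phase, in electronic energy, above the separated molecules. The blind forecast of 24.5 kcal/mol for the barrier in electronic energy above the separated molecules at ωB97M-V/def2-TZVP//B3LYP-D3(BJ)/def2-SVP in the gas phase proved 4.7 kcal/mol too high.

Zero-point energy comes next, with a 21.8 kcal/mol barrier at ωB97M-V/def2-TZVP//B3LYP-D3(BJ)/def2-SVP in the gas phase, in electronic energy with zero-point energy, above the separated molecules. Enthalpy brings a 21.0 kcal/mol barrier at ωB97M-V/def2-TZVP//B3LYP-D3(BJ)/def2-SVP in the gas phase, in enthalpy, above the separated molecules. The step to free energy yields a 34.6 kcal/mol barrier at ωB97M-V/def2-TZVP//B3LYP-D3(BJ)/def2-SVP in the gas phase, in free energy (harmonic, 1 atm), above the separated molecules. The other standard state gives a 32.7 kcal/mol barrier at ωB97M-V/def2-TZVP//B3LYP-D3(BJ)/def2-SVP in the gas phase, in free energy (harmonic, 1 M), above the separated molecules.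

The treatment of low modes after Grimme gives each vibration an entropy between that of a harmonic oscillator and that of a free rotor, the softer the vibration, the closer to the rotor, while zero-point energy and enthalpy stay harmonic. That treatment yields a 35.7 kcal/mol barrier at ωB97M-V/def2-TZVP//B3LYP-D3(BJ)/def2-SVP in the gas phase, in free energy (low modes after Grimme, 1 atm), above the separated molecules. Its counterpart at the other standard state is a 33.8 kcal/mol barrier at ωB97M-V/def2-TZVP//B3LYP-D3(BJ)/def2-SVP in the gas phase, in free energy (low modes after Grimme, 1 M), above the separated molecules.

What remains is where the step leads. The path closes with a reaction energy of -33.4 kcal/mol at ωB97M-V/def2-TZVP//B3LYP-D3(BJ)/def2-SVP in the gas phase, in electronic energy, between the minima at the two ends of the path. The calculation also has a reaction energy of -30.9 kcal/mol at B3LYP-D3(BJ)/def2-SVP in the gas phase, in electronic energy, between the minima at the two ends of the path. A third figure is a reaction energy of -36.7 kcal/mol at ωB97M-V/def2-TZVP//B3LYP-D3(BJ)/def2-SVP in the gas phase, in electronic energy, between the separate, relaxed molecules of the two sides. On the energy of the whole step, the blind forecast of -33.0 kcal/mol for the reaction energy in electronic energy between the separate, relaxed molecules of the two sides at ωB97M-V/def2-TZVP//B3LYP-D3(BJ)/def2-SVP in the gas phase proved 3.7 kcal/mol too high.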